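`c1ccc([C:8]#[N+:7][S-:1])cc1.COC(=O)OC[C:2]#[CH:5]>>COC(=O)OC[c:2]1[s:1][n:7][c:8](-c2ccccc2)[cH:5]1`

`c1ccc([C:8]#[N+:7][S-:1])cc1.CC(=O)OCC[C:2]#[CH:5]>>CC(=O)OCC[c:2]1[s:1][n:7][c:8](-c2ccccc2)[cH:5]1`

Each of the two reactions drawn here, read from left to right, is a 1,3-dipolar cycloaddition of a nitrile sulfide to an alkyne.

Both members start from the same nitrile sulfide, benzonitrile sulfide: a phenyl ring sits on C8, C8 is triply bonded to N7, and N7 carries S1. N7 bears the formal positive charge and S1 the formal negative charge. The partner in both members is a terminal alkyne, with hydrogen on C5 and a methylene carbon on C2. In the methoxycarbonyloxy member and the acetoxymethyl member alike, two bonds form: C8-C5 forms between the carbon end of the dipole and the terminal alkyne carbon, and S1-C2 forms between sulfur and the substituted alkyne carbon. No bond breaks as drawn. C8-N7 and C5-C2 are drawn triple in the reactants and stand in the ring of the product.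

The one change lies on the methylene carbon attached to C2. In the methoxycarbonyloxy member, that carbon carries a methoxycarbonyloxy group, whose oxygen links it to a carbonyl carbon bearing a methoxy group. In the acetoxymethyl member, it carries an acetoxymethyl group, a second methylene carbon bound to the oxygen of an acetate. Each group stands one atom away from C2.

Each product is an isothiazole, a five-membered ring of sulfur, nitrogen and three carbons. In it, C8 keeps the phenyl ring, C5 keeps its hydrogen, and C2 keeps the side chain of its member.

The kind of energy and the level stay the same throughout: electronic energy, at B3LYP-D3(BJ)/def2-SVP; the geometries come from the gas phase for both media; two barriers that lie 1.0 kcal/mol or less apart count as too close to call; a barrier means, for both members, the height above the separated molecules. In the gas phase the barrier is 4.8 kcal/mol for the methoxycarbonyloxy member and 5.4 kcal/mol for the acetoxymethyl member: 0.6 kcal/mol apart, and so too close to call. For the methoxycarbonyloxy member the barrier in a conductor-like polarizable continuum model of acetonitrile is 7.4 kcal/mol, for the acetoxymethyl member it is 9.3 kcal/mol; the methoxycarbonyloxy member's is the lower by 1.9 kcal/mol. The change from the gas phase to the conductor-like model of acetonitrile moves the methoxycarbonyloxy member's barrier by +2.6 kcal/mol and the acetoxymethyl member's by +3.9 kcal/mol; the gap between the two, counted as the acetoxymethyl member's barrier less the methoxycarbonyloxy member's, changes from +0.6 kcal/mol to +1.9 kcal/mol, by 1.3 kcal/mol. Taking the counted pairs of the class together, 383 pairs of 291 reactions, a single barrier moves by a median of 2.4 kcal/mol, the gap of a pair by a median of 0.2 kcal/mol, signs left aside; eight of ten gaps stay within 0.6 kcal/mol; taken over the 134 pairs whose gap is called in the gas phase: the same order in the conductor-like model of acetonitrile in 101, the other order in none, too close to call in 33; this pair is one of those counted. With a further pair of the class in view, the estimate of the gap in the conductor-like model of acetonitrile is the gap in the gas phase, to within 0.6 kcal/mol in eight cases of ten; the barriers themselves move at least twice as far: 2.4 kcal/mol in the median against 0.2 kcal/mol; none of these numbers says how accurate the continuum model is. Here the gap moves by 1.3 kcal/mol, which is beyond the allowance of 0.6 kcal/mol; in the gas phase the two are too close to call; in the conductor-like model of acetonitrile the methoxycarbonyloxy member has the lower barrier.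

How often such an estimate holds was counted on some computed cases of the class; for further cases it may hold less often.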